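B: How far does the breaking bond stretch at the saddle point, and how high is that saddle point?

A: Start from the drawing: `C[Si](C)(C)O[C@@H:5]1[CH:6]=[CH:7][C:4]1=O>>C[Si](C)(C)O/[CH:5]=[CH:6]/[CH:7]=[C:4]=O`.

B: What do you see on the left?

A: A four-membered ring with one carbonyl group and one carbon-carbon double bond. C4 carries the carbonyl oxygen, C5 carries a hydrogen and the trimethylsilyloxy group, and the double bond joins C6 and C7.

As drawn, from left to right, this step is an electrocyclic ring opening of a cyclobutenone to a vinylketene.

B: Then go through the drawn changes bond by bond. What is lost, and what has to give?

A: C4-C5 breaks, and no new pair of atoms is joined. C6-C5 rises to a double bond. C7-C6 drops to a single bond. C4-C7 rises to a double bond. On the right, an open chain runs from the silicon-bearing oxygen through C5, C6 and C7 to C4, which keeps its oxygen. The trimethylsilyloxy group stays on C5 on both sides.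

B: That group stands on one end of the breaking bond, and the carbonyl carbon is the other end. Do those two atoms differ in charge, and does anything shift as the ring opens?

A: By bond order is meant the Wiberg bond order in the IAO basis, by charge the IAO charge, at B3LYP-D3(BJ)/def2-SVP. The two ends begin with a charge of 0.35 e on C4 at the reactant end of the path and a charge of 0.05 e on C5. The saddle point carries a charge of 0.35 e on C4 at the transition state and a charge of 0.01 e on C5.

B: Now the bond itself. What does the geometry say?

A: The path starts with C4-C5 measuring 1.58 Å at the reactant end of the path and arrives at C4-C5 measuring 2.08 Å at the transition state.

B: How far has that bond come in electronic terms, and do the three others keep pace with it?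

A: C4-C5 has covered 55% of the way to its product bond order, with a C4-C5 bond order of 0.42. The remaining bonds show a C4-C7 bond order of 1.33, a C6-C5 bond order of 1.29 and a C7-C6 bond order of 1.44.

B: Where does that put the saddle point between the two ends of the step, and is anything hiding along the way?

A: This is a central transition state, and the path has a single stage.

B: Then the height I asked about. What does the climb cost?

A: What follows is electronic energy at ωB97M-V/def2-TZVP on geometries from B3LYP-D3(BJ)/def2-SVP in the gas phase wherever nothing else is named, with each barrier counted from the reactant at its lowest located minimum. For this molecule the climb comes to a barrier of 25.1 kcal/mol at ωB97M-V/def2-TZVP//B3LYP-D3(BJ)/def2-SVP in the gas phase, in electronic energy, above the reactant at its lowest located minimum.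

B: What does a surrounding continuum do to that climb?

A: The barrier, counted from the reactant at its lowest located minimum, moves by 0.6 kcal/mol, which counts as about the same, on the way from the gas phase into the SMD (solvation model based on density) continuum model of acetonitrile, at B3LYP-D3(BJ)/def2-SVP, in electronic energy.

B: And where does the open chain end up, relative to the ring?

A: The step ends with a -3.2 kcal/mol reaction energy at ωB97M-V/def2-TZVP//B3LYP-D3(BJ)/def2-SVP in the gas phase, in electronic energy, between the reactant and the product, each at its lowest located minimum.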